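Start with the bonds that have to be made and broken, and find them by their atom labels in the reaction as drawn: `C/[C:8](C1OCCO1)=[S+:4]\[O-:2].C[CH:1]=[CH2:6]>>C[C@@:8]1(C2OCCO2)[S:4][O:2][CH2:6][C@H:1]1C`. As drawn, from left to right, this step is a 1,3-dipolar cycloaddition of a sulfine (a thiocarbonyl oxide) to an alkene. What has to be made? Two new bonds, C8-C1 and O2-C6. What has to be broken? No bond is lost outright, but C8-S4 drops to a single bond, and C1-C6 drops to a single bond. S4 and O2 are joined by a single bond in the sulfine and in the product as drawn.

Now take the molecules in turn. The sulfine `C/[C:8](=[S+:4]\[O-:2])C1OCCO1` carries a formal positive charge on S4 and a formal negative charge on O2. What sits on C8? You find a methyl group and a dioxolane ring of five atoms, attached through the ring carbon that lies between the two ring oxygens. The alkene is propene, `[CH2:6]=[CH:1]C`: C1 bears a methyl group and one hydrogen, and C6 is the methylene end. Which alkene carbon pairs with which atom of the sulfine? C1 pairs with C8, and C6 pairs with O2. At the saddle point the reacting atoms form a ring of five atoms, and the shape is exo.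

And what do you get? The product is `C[C@@H:1]1[CH2:6][O:2][S:4][C@@:8]1(C)C1OCCO1`, a neutral molecule with a new ring of five atoms: C8, S4, O2, C6 and C1. C8 keeps its methyl group and its dioxolane ring and now bears C1 as well, and both C8 and C1 are drawn as stereocentres.

The geometries come from B3LYP-D3(BJ)/def2-SVP; the barriers, electronic energies in the gas phase, count from the separated molecules. The barrier of this step: 16.1 kcal/mol at B3LYP-D3(BJ)/def2-SVP; 24.8 kcal/mol at B3LYP-D3(BJ)/def2-TZVP; the move, +8.7 kcal/mol. Eight of ten of the 423 steps of its class computed alike show a move between +7.8 kcal/mol and +11.0 kcal/mol, with a median of +9.3 kcal/mol: this step lies inside that span. In eight of ten or more of these steps the class's median, added to the barrier at B3LYP-D3(BJ)/def2-SVP, gave the barrier at B3LYP-D3(BJ)/def2-TZVP to within 1.7 kcal/mol: on a next step of the class computed alike allow for that much. Held against this step: the sum, 25.4 kcal/mol, lies 0.6 kcal/mol from the barrier at B3LYP-D3(BJ)/def2-TZVP, 24.8 kcal/mol: inside the allowance.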